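The drawing to start from is `COB(OC)[C@@H]1C[C@@H:9]2[CH:3]=[CH:6][C@H:4]1[N:7]=[N:8]2>>COB(OC)[C@@H]1C[CH:9]=[CH:3][CH:6]=[CH:4]1.[N:8]#[N:7]`. On the left, a boron atom with two methoxy groups sits on a ring carbon that carries no label, and that carbon is bonded to C4. A methylene group links the same carbon to C9. C9 and C4 each hold one nitrogen of a double-bonded pair, N8 on C9 and N7 on C4. Each of them is also bonded to one end of the double bond between C3 and C6. On the right stand a six-membered ring with two double bonds and free dinitrogen.

As drawn, from left to right, this step is a retro-Diels-Alder loss of dinitrogen from the bicyclic adduct of an azine and an alkene.

Reading the two sides against each other, C9-N8 and N7-C4 break. C9-C3 and C4-C6 rise to double bonds, C6-C3 drops to a single bond, and N8-N7 rises to a triple bond.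

The forecaster reasoned that the strong triple bond of the leaving dinitrogen should make the step strongly downhill. It concluded that such a step should reach its transition state early. The forecaster argued that a cyclic six-electron transition state should stretch both carbon-nitrogen bonds in concert. It thought that the boron group should barely tell C4 from C9. The forecaster judged that the barrier should lie beneath those of saturated bicyclic azo compounds. It expected a single stage through one transition state.

Unless the sentence names something else, read every energy as electronic energy at B3LYP-D3(BJ)/def2-SVP in the gas phase and every barrier as measured from the minimum at the reactant end of the path. Throughout, the bond orders are of Wiberg's kind, in the IAO basis and the charges are IAO charges.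

Where does the transition state lie? The transition state lies at 26% of the stretch of the path in which the bonds change. The blind forecast that the transition state would be early holds: early or late is judged here by the bond orders: on average the two breaking bonds have come 36% of their way at the transition state (early under 40%, late over 60%), which makes it early; the place on the way, in per cent of the stretch, is a second measure.

The climb to it comes out as a 10.3 kcal/mol barrier at ωB97M-V/def2-TZVP//B3LYP-D3(BJ)/def2-SVP in the gas phase, in electronic energy, above the minimum at the reactant end of the path. Beside it stands a 6.8 kcal/mol barrier at B3LYP-D3(BJ)/def2-SVP in the gas phase, in electronic energy, above the minimum at the reactant end of the path. The blind forecast of 21.0 kcal/mol for the barrier in electronic energy above the minimum at the reactant end of the path at B3LYP-D3(BJ)/def2-SVP in the gas phase came out 14.2 kcal/mol too high.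

Do the two carbon-nitrogen bonds change one after the other, or as a pair? The blind forecast that the two bonds would change together along the path holds: along the path N7-C4 and C9-N8 change together. In numbers, C9-N8 is half changed at 35% of the stretch of the path in which the bonds change, and N7-C4 is half changed at 34% of that stretch.

On the shape of the path, the blind forecast that the path would run in one stage holds: the path runs in one stage.

The bonds to watch next are C9-N8 and N7-C4: the point at 48% of the stretch of the path in which the bonds change has an electronic energy at B3LYP-D3(BJ)/def2-SVP in the gas phase of 0.8 kcal/mol below the minimum at the reactant end of the path, with 2.03 Å for C9-N8 (bond order 0.30), 2.05 Å for N7-C4 (0.29). Then look at C9 and C4, each with its nitrogen: the point at 98% of that stretch has an energy of -24.3 kcal/mol, with 2.52 Å for C9-N8 (bond order 0.05), 2.50 Å for N7-C4 (0.05).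

From the point at 98% of that stretch the energy has 11.6 kcal/mol yet to fall to the minimum at the product end of the path. The step as a whole has a -35.9 kcal/mol reaction energy at B3LYP-D3(BJ)/def2-SVP in the gas phase, in electronic energy, between the minima at the two ends of the path.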